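The forecaster thought of a fluorinated diene and an enol ether double bond inside one molecule on seeing `CO/[CH:1]=[CH:4]/CCC/[CH:2]=[C:9](\F)[CH:6]=[CH2:7]>>CO[C@@H:1]1[CH2:7][CH:6]=[C:9](F)[C@@H:2]2CCC[C@H:4]21`. As drawn, from left to right, this step is an intramolecular Diels-Alder reaction. What exactly can be read off the drawing? The carbons C7, C6, C9 and C2 make up the diene, with fluorine on C9. C1 and C4 carry the other double bond, with the methoxy group on C1. Three methylene carbons link C2 to C4. Two bonds form, C7-C1 and C2-C4. C6-C9 rises to a double bond, while C7-C6, C9-C2 and C1-C4 each drop to a single bond. The product holds a six-membered ring fused to a five-membered ring. The transition state at issue has a trans ring fusion.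

What could be said of the height of the barrier from the structures alone? The forecaster judged the electronic pairing moderate. The methoxy group should lift the filled orbital of the dienophile. The fluorine on C9 should leave the diene neither strongly poor nor rich. The tether should lower the barrier somewhat, and the twist needed for the trans fusion should raise it. And the two new bonds? The forecaster reasoned that the tether would hold C2 and C4 close, so C2-C4 should be the more advanced bond. C7-C1 was expected to trail because the oxygen on C1 should favour positive character there while that bond would still be long. What of the structure as a whole? The forecaster pictured a central transition state with both bonds partly formed and the diene partly flattened.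

Is there a genuine saddle point to talk about? The optimised structure has a single imaginary frequency of 537i cm-1. Which bonds carry that motion? Of the stretching of the two forming bonds in the imaginary mode, C7-C1 makes up 58%.

The tether-side bond comes next. In the calculation the saddle point shows C2-C4 at 2.17 Å at the transition state. The forecast of 2.15 Å for C2-C4 turned out 0.02 Å too short, which counts as a hit. Now the bond at the methoxy-bearing carbon: the geometry has C7-C1 at 2.25 Å. The forecast of 2.45 Å for C7-C1 turned out 0.20 Å too long. Set side by side, C2-C4 at the transition state, 2.17 Å, is shorter than C7-C1, 2.25 Å. How much of each distance remains to be covered? Then come C7-C1 at 1.55 Å at the product end of the path and C2-C4 at 1.53 Å.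

How much bond stands at those distances? By bond order is meant the Wiberg bond order in the IAO basis, by charge the IAO charge, at B3LYP-D3(BJ)/def2-SVP. The saddle point has C7-C1 with a bond order of 0.37 at the transition state and C2-C4 with a bond order of 0.38. The drawn double bonds appear as C7-C6 with a bond order of 1.50, C9-C2 with a bond order of 1.41 and C1-C4 with a bond order of 1.42. Across the middle of the diene stands C6-C9 with a bond order of 1.35.

Where does that place the structure on the way to the product? C7-C1 has covered 37% of the way to its product bond order, and C2-C4 has covered 40% of the way to its product bond order. The two forming bonds have made 38% of their change in bond order on average. The blind forecast that the transition state would be central does not hold: this is an early transition state. Do the two new bonds part company along the path? Along the path C2-C4 and C7-C1 change together, and the path runs in one stage. The saddle point also has a synchronicity of 0.97 at the transition state.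

What is left is energy, and its terms have to be fixed before any figure. Unless something else is named, barriers are counted from the reactant at its lowest located minimum and given in electronic energy, in the gas phase, at ωB97M-V/def2-TZVP//B3LYP-D3(BJ)/def2-SVP. How much does the whole step release? The step carries a -32.8 kcal/mol reaction energy in electronic energy between the reactant and the product, each at its lowest located minimum at ωB97M-V/def2-TZVP//B3LYP-D3(BJ)/def2-SVP in the gas phase. Does a surrounding medium move the barrier? The barrier, counted from the reactant at its lowest located minimum, moves by 0.2 kcal/mol on the way from the gas phase into the SMD (solvation model based on density) continuum model of acetonitrile, at B3LYP-D3(BJ)/def2-SVP, in electronic energy: the two values count as about the same. The barrier, counted from the reactant at its lowest located minimum, moves by 0.0 kcal/mol on the way from the gas phase into the SMD (solvation model based on density) continuum model of toluene, at B3LYP-D3(BJ)/def2-SVP, in electronic energy: the two values count as about the same. How high is the saddle point, then, and how much does the answer hang on the method? The barrier in electronic energy above the reactant at its lowest located minimum in the gas phase, always with the saddle point and the minima on both sides as optimised at B3LYP-D3(BJ)/def2-SVP, comes to 31.4 kcal/mol at B3LYP-D3(BJ)/def2-SVP, 38.0 kcal/mol at B3LYP/6-31G(d), 34.9 kcal/mol at M06-2X/6-311+G(d,p), 34.7 kcal/mol at ωB97X-D/def2-SVP and 36.1 kcal/mol at ωB97M-V/def2-TZVP. The blind forecast of 25.0 kcal/mol for the barrier in electronic energy above the reactant at its lowest located minimum at ωB97M-V/def2-TZVP//B3LYP-D3(BJ)/def2-SVP in the gas phase turned out 11.1 kcal/mol too low.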